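How does the peracid hand its oxygen to the sulfur, and how high is the climb?

Let us begin with the drawings, and with what sits on each reacting atom. In `C[S:8]C(F)(F)F`, S8 carries a methyl group and a trifluoromethyl group. In `C[C:3](=[O:1])[O:5][OH:7]`, O7 is the outer peroxide oxygen: it carries H7 and is joined to O5. O5 in turn sits on C3, the carbon of the acetyl group, and C3 also bears the carbonyl oxygen O1 and a methyl group. Now compare the two products, `C[S@:8](=[O:7])C(F)(F)F` and `C[C:3](=[O:5])[OH:1]`. The sulfur holds O7 in the first, and the former H7 sits on O1 in the second. So the new bonds are S8-O7 and H7-O1, and the bonds that break are O7-H7 and O7-O5. Meanwhile O5-C3 rises to a double bond and C3-O1 drops to a single bond.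

What would one expect from these structures alone? The forecaster reasoned that S8 would attack O7 and push O5 away while H7 passed across to O1, all in a single transition state. It argued that the trifluoromethyl group would pull electron density away from the sulfur and make it a much weaker nucleophile than in a simple dialkyl sulfide. The barrier should then be noticeably higher than for an ordinary sulfide oxidation. A weak nucleophile should also shift the transition state toward the product side. The forecaster expected S8-O7 to form first, with the proton shift coming behind it.

Now let us walk the path with the calculation. Energies are given in electronic energy at B3LYP-D3(BJ)/def2-SVP in the gas phase, unless something else is named, and a barrier is counted from the complex of the two partners. To follow the bonds, note that by bond order is meant the Wiberg bond order in the IAO basis.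

Where does the transition state lie? The transition state lies at 54% of the stretch of the path in which the bonds change. What to look at there is the set of four bonds around O7 and H7, and at 54% of the stretch of the path in which the bonds change the electronic energy at B3LYP-D3(BJ)/def2-SVP in the gas phase is 20.9 kcal/mol above the complex of the two partners, with S8-O7 at 2.02 Å (bond order 0.52), H7-O1 at 1.54 Å (0.20), O7-H7 at 1.03 Å (0.66), O7-O5 at 1.91 Å (0.44). Take the two new bonds at this point: at the transition state, H7-O1 is less advanced than S8-O7. On its position, the blind forecast that the transition state would be late does not hold: judged by how far the bond changes have come, the transition state is early.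

How high is this saddle point? The calculation places it at a barrier of 20.9 kcal/mol in electronic energy above the complex of the two partners at B3LYP-D3(BJ)/def2-SVP in the gas phase. Beside it stands a barrier of 27.5 kcal/mol in electronic energy above the complex of the two partners at ωB97M-V/def2-TZVP//B3LYP-D3(BJ)/def2-SVP in the gas phase. The blind forecast of 31.0 kcal/mol for the barrier in electronic energy above the complex of the two partners at B3LYP-D3(BJ)/def2-SVP in the gas phase came out 10.1 kcal/mol too high.

Do the bonds change together or one after the other? Along the path O7-O5 changes before H7-O1, and along the path H7-O1 and O7-H7 change together. Each of these has its own place on the stretch: O7-O5 is half changed at 49% of the stretch of the path in which the bonds change, and H7-O1 is half changed at 80% of that stretch. For the pair of new bonds, the blind forecast that S8-O7 would change before H7-O1 along the path has the numbers leaning its way: they put S8-O7 ahead at the transition state, though not by enough on every measure for a firm call.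

Now go on to the product end of the stretch, and keep your eye on H7 and on the sulfur. At 97% of the stretch of the path in which the bonds change the electronic energy at B3LYP-D3(BJ)/def2-SVP in the gas phase is 5.2 kcal/mol below the complex of the two partners, with S8-O7 at 1.66 Å (bond order 1.06), H7-O1 at 1.01 Å (0.67), O7-H7 at 1.53 Å (0.19), O7-O5 at 2.25 Å (0.05). Over the whole route, the blind forecast that the path would run in one stage holds: the path runs in one stage.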